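Let us start with what sits where on the board. In the diene `C/[CH:6]=[CH:4]/[CH:7]=[CH2:8]` the methyl group stands on C6, and the other terminus, C8, is a bare methylene end. In the alkene `O=C(C(F)(F)F)[CH:2]=[CH2:9]` C9 is a methylene end as well, while C2 carries the carbonyl, and that carbonyl bears the trifluoromethyl group.

Either terminus of the diene can meet either alkene carbon, and that is our first fork. On the two meta paths C8-C2 forms and C6-C9 forms; on the two ortho paths C8-C9 forms and C6-C2 forms. On all four, C7-C4 rises to a double bond, C8-C7 drops to a single bond, C4-C6 drops to a single bond, and C2-C9 drops to a single bond. Written out with its labels, the exo meta path is `C/[CH:6]=[CH:4]/[CH:7]=[CH2:8].O=C(C(F)(F)F)[CH:2]=[CH2:9]>>C[C@@H:6]1[CH:4]=[CH:7][CH2:8][C@@H:2](C(=O)C(F)(F)F)[CH2:9]1`, and the exo ortho path is `C/[CH:6]=[CH:4]/[CH:7]=[CH2:8].O=C(C(F)(F)F)[CH:2]=[CH2:9]>>C[C@H:6]1[CH:4]=[CH:7][CH2:8][CH2:9][C@@H:2]1C(=O)C(F)(F)F`.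

The second fork goes by name: each connection can run exo or endo. We now have four paths, exo meta, exo ortho, endo ortho and endo meta, and in each the reacting atoms form a ring of six atoms with the diene s-cis. Their products, in that order, are `C[C@@H]1C=CC[C@@H](C(=O)C(F)(F)F)C1`, `C[C@H]1C=CCC[C@@H]1C(=O)C(F)(F)F`, `C[C@@H]1C=CCC[C@@H]1C(=O)C(F)(F)F` and `C[C@@H]1C=CC[C@H](C(=O)C(F)(F)F)C1`.

What should we look for before any number goes up? The forecaster reasoned that the methyl on C6 would donate electron density into the diene and make C8 the most nucleophilic site. It reasoned that the trifluoromethyl ketone would leave C9 as the most electrophilic site of the alkene. The best early bond should then join C8 and C9 in the ortho connection. The forecaster expected that the meta connection would pair mismatched ends and would have a higher barrier. The forecaster reasoned that a carbonyl lying over the developing diene system in the endo approach would gain stabilization, and that the exo approach would lose those attractive contacts. The forecaster expected that the barriers would rise from the endo ortho path through the endo meta path and the exo ortho path to the exo meta path.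

Barriers are counted from the separated molecules; unless something else is named they are given in electronic energy, in the gas phase, at ωB97M-V/def2-TZVP//B3LYP-D3(BJ)/def2-SVP. The blind forecast that the barriers would rise in the order the endo ortho path, the endo meta path, the exo ortho path and the exo meta path holds as far as the calculation tells them apart: in rising order of the barrier in electronic energy above the separated molecules at ωB97M-V/def2-TZVP//B3LYP-D3(BJ)/def2-SVP in the gas phase: the endo ortho path, 10.8 kcal/mol; the endo meta path, 12.5 kcal/mol, and the exo ortho path, 13.4 kcal/mol, about the same; the exo meta path, 14.5 kcal/mol.

Four heights now stand on the board, and we set them against each other. Two of the paths share the endo name. The endo ortho path is favoured over the endo meta path, of the paths computed, and the barrier in electronic energy above the separated molecules at ωB97M-V/def2-TZVP//B3LYP-D3(BJ)/def2-SVP in the gas phase of the endo ortho path lies 1.7 kcal/mol below that of the endo meta path. Within the ortho connection, the barrier in electronic energy above the separated molecules at ωB97M-V/def2-TZVP//B3LYP-D3(BJ)/def2-SVP in the gas phase of the endo ortho path lies 2.6 kcal/mol below that of the exo ortho path. The four barriers span a range of 3.7 kcal/mol between the lowest and the highest value of the barrier in electronic energy above the separated molecules at ωB97M-V/def2-TZVP//B3LYP-D3(BJ)/def2-SVP in the gas phase in the series.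

Now we go to the transition states themselves. By bond order is meant the Wiberg bond order in the IAO basis, by charge the IAO charge, at B3LYP-D3(BJ)/def2-SVP. The transition state is early in all four paths. Where does each new bond stand on each path?

We begin with the exo meta path. C8-C2 has covered 24% of the way to its product bond order at the transition state of the exo meta path, and C6-C9 has covered 46% of the way to its product bond order. At the transition state of the exo meta path, C6-C9 is further along than C8-C2.

The exo ortho path comes next. C8-C9 has covered 48% of the way to its product bond order at the transition state of the exo ortho path, and C6-C2 has covered 16% of the way to its product bond order. At the transition state of the exo ortho path, C6-C2 is less advanced than C8-C9.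

Then we take the endo ortho path. C8-C9 has covered 47% of the way to its product bond order at the transition state of the endo ortho path, and C6-C2 has covered 13% of the way to its product bond order. C8-C9 is further along than C6-C2 at the transition state of the endo ortho path.

The endo meta path remains. C8-C2 has covered 20% of the way to its product bond order at the transition state of the endo meta path, and C6-C9 has covered 47% of the way to its product bond order. At the transition state of the endo meta path, C8-C2 is less advanced than C6-C9.

Now the product side of each path. In rising order of the reaction energy in electronic energy between the separate, relaxed molecules of the two sides at ωB97M-V/def2-TZVP//B3LYP-D3(BJ)/def2-SVP in the gas phase: the exo ortho path, -46.0 kcal/mol, and the endo meta path, -45.6 kcal/mol, and the exo meta path, -45.3 kcal/mol, about the same; the endo ortho path, -43.4 kcal/mol.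

One last set of barriers goes on the board. We start from a 7.1 kcal/mol barrier in electronic energy above the separated molecules at B3LYP-D3(BJ)/def2-SVP in the gas phase on the exo meta path. Next to it we write a 4.7 kcal/mol barrier in electronic energy above the separated molecules at B3LYP-D3(BJ)/def2-SVP in the gas phase on the exo ortho path. Then comes a 2.7 kcal/mol barrier in electronic energy above the separated molecules at B3LYP-D3(BJ)/def2-SVP in the gas phase on the endo ortho path. And we close with a 5.6 kcal/mol barrier in electronic energy above the separated molecules at B3LYP-D3(BJ)/def2-SVP in the gas phase on the endo meta path.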